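`Cl[C:8]1=[CH:2]C[CH:5]=[CH:6]1.c1coc([CH:9]=[O:1])n1`

Chlorine sits on C8 of the five-membered ring in `Cl[C:8]1=[CH:2]C[CH:5]=[CH:6]1`, and C8 is bonded to C2, one of the two ring carbons that react. The other, C5, carries only hydrogen and is bonded to C6 and the ring methylene. In `c1coc([CH:9]=[O:1])n1` the aldehyde carbon C9 hangs on the ring carbon between the ring oxygen and the ring nitrogen, and O1 is the aldehyde oxygen. The full step: `Cl[C:8]1=[CH:2]C[CH:5]=[CH:6]1.c1coc([CH:9]=[O:1])n1>>Cl[C:8]1=[CH:6][C@@H:5]2C[C@H:2]1[C@@H:9](c1ncco1)[O:1]2`. The step drawn here, read from left to right, is a hetero-Diels-Alder reaction of a diene with a heterodienophile.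

C2-C9 and C5-O1 are the two new bonds. C8-C6 rises to a double bond, C2-C8 and C6-C5 each drop to a single bond, and C9-O1 drops to a single bond. The saddle point and the minima on both sides were optimised at B3LYP-D3(BJ)/def2-SVP; every other level here is a single point on those geometries. At the saddle point the reacting atoms form a ring of six atoms, and the shape is exo.

Open questions for later me: how high is the barrier at the geometry's own level, and what does each other level give for it and for the reaction energy?

What follows is electronic energy at B3LYP-D3(BJ)/def2-SVP in the gas phase, with each barrier counted from the separated molecules, wherever nothing else is named. The calculation gives a 14.0 kcal/mol barrier above the separated molecules, in electronic energy at B3LYP-D3(BJ)/def2-SVP in the gas phase. For the whole step there is a reaction energy of -10.3 kcal/mol between the separate, relaxed molecules of the two sides, in electronic energy at B3LYP-D3(BJ)/def2-SVP in the gas phase.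

Now another basis set. On those same geometries the step has an 18.3 kcal/mol barrier above the separated molecules, in electronic energy at B3LYP-D3(BJ)/def2-TZVP//B3LYP-D3(BJ)/def2-SVP in the gas phase. With B3LYP-D3(BJ)/def2-SVP as the reference, B3LYP-D3(BJ)/def2-TZVP//B3LYP-D3(BJ)/def2-SVP gives a barrier, counted from the separated molecules, that is 4.3 kcal/mol higher, in electronic energy in the gas phase. The whole step comes to a reaction energy of -3.9 kcal/mol between the separate, relaxed molecules of the two sides, in electronic energy at B3LYP-D3(BJ)/def2-TZVP//B3LYP-D3(BJ)/def2-SVP in the gas phase.

Next functional, on that same basis set. Here the saddle point stands with a 13.8 kcal/mol barrier above the separated molecules, in electronic energy at PBE0-D3(BJ)/def2-TZVP//B3LYP-D3(BJ)/def2-SVP in the gas phase. With B3LYP-D3(BJ)/def2-SVP as the reference, PBE0-D3(BJ)/def2-TZVP//B3LYP-D3(BJ)/def2-SVP moves the barrier, counted from the separated molecules, by no more than 0.2 kcal/mol, in electronic energy in the gas phase: the two values count as about the same. The step carries a reaction energy of -14.1 kcal/mol between the separate, relaxed molecules of the two sides, in electronic energy at PBE0-D3(BJ)/def2-TZVP//B3LYP-D3(BJ)/def2-SVP in the gas phase.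

Then one more functional, with two basis sets. On those same geometries the first of the pair has a 16.4 kcal/mol barrier above the separated molecules, in electronic energy at ωB97X-D/def2-SVP//B3LYP-D3(BJ)/def2-SVP in the gas phase. With B3LYP-D3(BJ)/def2-SVP as the reference, ωB97X-D/def2-SVP//B3LYP-D3(BJ)/def2-SVP gives a barrier, counted from the separated molecules, that is 2.4 kcal/mol higher, in electronic energy in the gas phase. For the step, that goes with a reaction energy of -15.6 kcal/mol between the separate, relaxed molecules of the two sides, in electronic energy at ωB97X-D/def2-SVP//B3LYP-D3(BJ)/def2-SVP in the gas phase.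

Now the second of the pair. The saddle point here has an 18.6 kcal/mol barrier above the separated molecules, in electronic energy at ωB97X-D/6-311+G(d,p)//B3LYP-D3(BJ)/def2-SVP in the gas phase. With B3LYP-D3(BJ)/def2-SVP as the reference, ωB97X-D/6-311+G(d,p)//B3LYP-D3(BJ)/def2-SVP gives a barrier, counted from the separated molecules, that is 4.6 kcal/mol higher, in electronic energy in the gas phase. The step comes with a reaction energy of -11.3 kcal/mol between the separate, relaxed molecules of the two sides, in electronic energy at ωB97X-D/6-311+G(d,p)//B3LYP-D3(BJ)/def2-SVP in the gas phase.

Last, one further functional with a basis set of its own. The step carries a reaction energy of -17.5 kcal/mol between the separate, relaxed molecules of the two sides, in electronic energy at M06-2X/6-31G(d)//B3LYP-D3(BJ)/def2-SVP in the gas phase. Its saddle point has a 14.8 kcal/mol barrier above the separated molecules, in electronic energy at M06-2X/6-31G(d)//B3LYP-D3(BJ)/def2-SVP in the gas phase. With B3LYP-D3(BJ)/def2-SVP as the reference, M06-2X/6-31G(d)//B3LYP-D3(BJ)/def2-SVP moves the barrier, counted from the separated molecules, by no more than 0.8 kcal/mol, in electronic energy in the gas phase: the two values count as about the same.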